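`[CH2:4]=[S+:8][O-:7].N#C[C:5]#[C:9]C#N>>N#C[C:5]1=[C:9](C#N)[O:7][S:8][CH2:4]1`

`N#CC[C:4](CC#N)=[S+:8][O-:7].N#C[C:5]#[C:9]C#N>>N#CC[C:4]1(CC#N)[S:8][O:7][C:9](C#N)=[C:5]1C#N`

Each of the two reactions drawn here, read from left to right, is a 1,3-dipolar cycloaddition of a sulfine (a thiocarbonyl oxide) to an alkyne.

The hydrogen member and the cyanomethyl member share their alkyne and their reacting atoms. The alkyne has a triple bond between C5 and C9, and each of these two carbons carries a cyano group. The sulfine contains a chain of three atoms: C4 is double-bonded to S8, and S8 is single-bonded to O7, with a formal positive charge on S8 and a formal negative charge on O7. The two ends of this chain meet the two alkyne carbons: two bonds form, C4-C5 and O7-C9, and no bond breaks as drawn. C4-S8 drops to a single bond, and C5-C9 is drawn as a double bond in the product. The one difference between the members lies on C4. In the hydrogen member, C4 carries two hydrogens and is a methylene end. In the cyanomethyl member, two cyanomethyl groups take those places, each joined to C4 through its own methylene carbon. The group that is changed therefore sits directly on a reacting atom, the carbon at which C4-C5 forms. Each product is a neutral five-membered ring of C4, C5, C9, O7 and S8, with both cyano groups of the alkyne still on C5 and C9. C4 is a ring methylene in the product of the hydrogen member and carries both cyanomethyl groups in the product of the cyanomethyl member.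

All barriers here come from one level, B3LYP-D3(BJ)/def2-SVP, in the gas phase; one set of geometries, from B3LYP-D3(BJ)/def2-SVP, serves both kinds of energy, and the harmonic frequencies come from there too; the zero of both barriers is the separated molecules; gaps of 1.0 kcal/mol or less are left uncalled; zero-point-corrected means that the zero-point energy of the harmonic vibrations is added to the electronic energy.

In electronic energy, the hydrogen member has a barrier of 10.3 kcal/mol and the cyanomethyl member one of 11.4 kcal/mol: the two lie 1.1 kcal/mol apart, and the hydrogen member has the lower barrier.

The barriers in the zero-point-corrected energy are 11.2 kcal/mol for the hydrogen member and 11.7 kcal/mol for the cyanomethyl member; at 0.5 kcal/mol apart the two are too close to call.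

Going from electronic energy to the zero-point-corrected energy, the barrier of the hydrogen member moves by +0.9 kcal/mol, that of the cyanomethyl member by +0.3 kcal/mol; the gap, the cyanomethyl member's barrier less the hydrogen member's, goes from +1.1 kcal/mol to +0.5 kcal/mol: a move of 0.6 kcal/mol.

Among 562 counted pairs that 457 reactions of the class form, a gap moves by 0.1 kcal/mol in the median where a barrier moves by 1.0 kcal/mol (sizes alone), and by 0.3 kcal/mol or less in eight pairs of ten; the order that is called in electronic energy, in 276 pairs, stands in the zero-point-corrected energy in 256, is turned round in none and is too close to call in 20; this pair is one of those counted.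

Where a further pair of the class comes in, the estimate of the gap in the zero-point-corrected energy is the gap in electronic energy, to within 0.3 kcal/mol in eight cases of ten; the barriers themselves move at least twice as far: 1.0 kcal/mol in the median against 0.1 kcal/mol; the 0.3 kcal/mol comes from the spread of the gaps' moves and says nothing of the error of the harmonic treatment.

For this pair the gap's move is 0.6 kcal/mol: beyond the 0.3 kcal/mol that covers eight cases of ten; the pair's order, called in electronic energy, comes too close to call in the zero-point-corrected energy.

How often such an estimate holds was counted on some computed cases of the class; for further cases it may hold less often.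

Oxidised sulfur needs a larger basis than def2-SVP. Outside that comparison, on the same geometries, the more reliable ωB97M-V/def2-TZVP gives electronic barriers of 18.9 kcal/mol for the hydrogen member and 20.7 kcal/mol for the cyanomethyl member.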